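Let us put the step on the board: `CCC(=O)c1ccc(/[C:8]([N:9]=[N+:6]=[N-:2])=[N:4]\C)cc1>>CCC(=O)c1ccc(-[c:8]2[n:9][n:6][n:2][n:4]2C)cc1`. The forecaster pictured N4 swinging its lone pair onto the terminal azide nitrogen N2. That new contact would complete the ring in one closing motion. As drawn, from left to right, this step is an azide-tetrazole ring closure.

Let us read the drawing slowly. N4 carries the methyl group and is double-bonded to C8. The azide chain runs from C8 through N9 and N6 to N2. The aryl ring on C8 has the propanoyl ketone at its para position. To the right of the arrow stands a five-membered ring of one carbon and four nitrogens. N4-N2 is the one bond that forms. Three other bonds are touched: C8-N9, N4-C8 and N6-N2.

Now the reasoning from the structures alone. The forecaster expected a strongly exothermic closure, because an open, high-energy azide would give way to a tetrazole ring. The forecaster reasoned that the para ketone would pull electron density away from N4 through the benzene ring. That pull should make N4 a somewhat weaker nucleophile toward N2 and should raise the barrier a little. The forecaster thought the effect would stay small, because it would have to act through the ring. The forecaster thought the methyl group on N4 would help rather than hinder. The forecaster assumed that only a small conformational adjustment would be needed to bring N4 and N2 within reach. The forecaster judged that the ketone would nudge its figure for the barrier upward. The forecaster reasoned that N4-N2 should stay long at the transition state, since a strongly exothermic closure should reach that point before much of the bond had formed. The forecaster concluded that the transition state would be early.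

We turn to the calculation. The level is ωB97M-V/def2-TZVP//B3LYP-D3(BJ)/def2-SVP in the gas phase and the energies are given in enthalpy, unless something else is named; a barrier is counted from the reactant at its lowest located minimum. The path has a single stage. For the height of the saddle point, the calculation gives a barrier of 12.9 kcal/mol in enthalpy above the reactant at its lowest located minimum at ωB97M-V/def2-TZVP//B3LYP-D3(BJ)/def2-SVP in the gas phase. The blind forecast of 22.0 kcal/mol for the barrier in enthalpy above the reactant at its lowest located minimum at ωB97M-V/def2-TZVP//B3LYP-D3(BJ)/def2-SVP in the gas phase came out 9.1 kcal/mol too high. For the step as a whole we have a reaction energy in enthalpy between the separate, relaxed molecules of the two sides at ωB97M-V/def2-TZVP//B3LYP-D3(BJ)/def2-SVP in the gas phase that comes to -22.4 kcal/mol.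

Let us follow the bond that forms. The optimised structures show N4-N2 measuring 1.35 Å at the product end of the path and N4-N2 measuring 2.20 Å at the transition state. The forecast of 2.00 Å for N4-N2 came out 0.20 Å too short.

A word on our yardsticks: the charges are IAO charges and the bond orders are of Wiberg's kind, in the IAO basis, at B3LYP-D3(BJ)/def2-SVP. The two atoms of the new bond come first, and we find a charge of -0.32 e on N4 at the reactant end of the path and a charge of -0.25 e on N4 at the transition state. Its partner shows a charge of -0.13 e on N2 at the reactant end of the path and a charge of -0.08 e on N2 at the transition state.

On the board we now add the bond orders. The saddle point has a bond order of 0.32 for N4-N2 and a bond order of 2.21 for N6-N2. Around the carbon we read a bond order of 1.09 for C8-N9 and a bond order of 1.74 for N4-C8. N4-N2 has made 23% of its change in bond order. Where on the path, then, does the saddle point sit? The blind forecast that the transition state would be early holds: this is an early transition state.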